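Bonds to watch in `CC[C@@:5]1(c2ccc(Cl)cc2)[CH2:1][C:2](=O)[O:8]1>>CC[C:5](c1ccc(Cl)cc1)=[CH2:1].O=[C:2]=[O:8]`: C1-C2 and C5-O8 break, and C1-C5 and O8-C2 each rise to a double bond. The step drawn here, read from left to right, is a loss of carbon dioxide from a beta-lactone ([2+2] cycloreversion to an alkene). The reactant `CC[C@@:5]1(c2ccc(Cl)cc2)[CH2:1][C:2](=O)[O:8]1` is a four-membered ring of C5, C1, C2 and O8, joined in that sequence. C1 is a methylene carbon with two hydrogens, bonded to C5 and C2. C2 is the carbonyl carbon, with a double bond to an oxygen outside the ring and a single bond to the ring oxygen O8. C5 carries an ethyl group and a para-chlorophenyl group, and it is a stereocentre as drawn. The alkene `[CH2:1]=[C:5](CC)c1ccc(Cl)cc1` has C1 as its methylene end and C5 as its other end. The carbon dioxide `O=[C:2]=[O:8]` has C2 between O8 and the former carbonyl oxygen. C5 has four different neighbours in the reactant and three in the alkene. A barrier is counted from the reactant at its lowest located minimum; the level is B3LYP-D3(BJ)/def2-SVP throughout, and the kind of energy is electronic; no structure was relaxed in a solvent model: each such model acts on the gas-phase geometries as they are. In the gas phase this step's barrier is 31.6 kcal/mol; in a conductor-like polarizable continuum model of acetonitrile it is 24.6 kcal/mol: a change of -7.0 kcal/mol. Across the 172 steps counted in this class, the barrier shifts by a median of -4.1 kcal/mol, in eight of ten steps by -6.8 kcal/mol to -0.6 kcal/mol; this step, itself counted, lies below that span. Should a further step of the class come up, take 4.1 kcal/mol off its barrier in the gas phase to estimate the one in the conductor-like model of acetonitrile; the margin on that is 3.5 kcal/mol, the span's greatest distance from the median; the margin speaks of the shift alone and leaves open whether the continuum model is right; the margin of this class is larger than half of its median shift (3.5 kcal/mol against 4.1 kcal/mol): in eight of ten counted steps the barrier shifts the same way, by -6.8 kcal/mol at one end and -0.6 kcal/mol at the other. For the step at hand, 31.6 kcal/mol less 4.1 kcal/mol gives 27.5 kcal/mol, and the calculation in the conductor-like model of acetonitrile has 24.6 kcal/mol, and that leaves 2.9 kcal/mol, inside the margin; had nothing been taken off, 7.0 kcal/mol would lie between the two; a step past the span's end nearer the median may still be inside the margin, which goes by the longer side.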